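`C[C:7]1=[C:1](F)[CH2:2][N:4]=[N:6][CH2:9]1>>C[C:7]([C:1](F)=[CH2:2])=[CH2:9].[N:4]#[N:6]`

`C[C:7]1=[C:1](C(F)F)[CH2:2][N:4]=[N:6][CH2:9]1>>C[C:7]([C:1](C(F)F)=[CH2:2])=[CH2:9].[N:4]#[N:6]`

Each of the two reactions drawn here, read from left to right, is a retro-Diels-Alder loss of dinitrogen from a 3,6-dihydropyridazine to a diene.

What stays the same in the fluoro member and the difluoromethyl member is the six-membered ring with two nitrogens side by side. Walking round it, you meet C7, C1, C2, N4, N6 and C9, then C7 again. Two ring bonds are drawn double: C1-C7 between carbons and N6-N4 between the nitrogens. C2 and C9 are methylene carbons, C2 bonded to N4 and C9 bonded to N6, and C7 carries a methyl group in each member.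

In both reactions C2-N4 and C9-N6 break, and no new link between atoms forms. C2-C1 rises to a double bond, C7-C9 rises to a double bond, C1-C7 drops to a single bond, and N6-N4 rises to a triple bond.

The one change between the members sits on C1: the fluoro member has a fluorine atom there, the difluoromethyl member a difluoromethyl group, bonded through its carbon. C1 is the end of neither breaking bond; it stands right next to C2, which loses its bond to N4. What comes out is dinitrogen, from N4 and N6, and an open-chain diene with C2, C1, C7 and C9 in a row, the methyl group on C7 and the changed group still on C1.

The kind of energy and the medium stay the same throughout: electronic energy, in the gas phase; both members' barriers are counted from the reactant at its lowest located minimum; the geometries come from B3LYP-D3(BJ)/def2-SVP for both levels; a gap is called only where it is larger than 1.0 kcal/mol.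

At B3LYP-D3(BJ)/def2-SVP the calculation gives 10.7 kcal/mol for the fluoro member and 11.8 kcal/mol for the difluoromethyl member: the two lie 1.1 kcal/mol apart, and the fluoro member has the lower barrier.

The fluoro member's barrier stands at 9.0 kcal/mol and the difluoromethyl member's at 10.8 kcal/mol at B3LYP-D3(BJ)/def2-TZVP: the fluoro member has the lower one, by 1.8 kcal/mol.

Between B3LYP-D3(BJ)/def2-SVP and B3LYP-D3(BJ)/def2-TZVP the two barriers move by -1.7 kcal/mol (the fluoro member) and -1.0 kcal/mol (the difluoromethyl member); the difluoromethyl member's barrier less the fluoro member's makes a gap of +1.1 kcal/mol before the change and of +1.8 kcal/mol after, a move of 0.7 kcal/mol.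

Over 315 counted pairs, made of 253 reactions of this class, a barrier's move has a median size of 1.6 kcal/mol, a gap's move one of 0.3 kcal/mol, and eight of ten gaps move by no more than 0.7 kcal/mol; counted over the 144 pairs whose gap is called at B3LYP-D3(BJ)/def2-SVP: the same order at B3LYP-D3(BJ)/def2-TZVP in 123, the other order in none, too close to call in 21; this pair is one of those counted.

For a further pair of this class, the gap at B3LYP-D3(BJ)/def2-SVP carries over to B3LYP-D3(BJ)/def2-TZVP as it is, within 0.7 kcal/mol in eight cases of ten; a single barrier is another matter: its median move, 1.6 kcal/mol, is at least twice the gap's, 0.3 kcal/mol; what is counted is how the change of level carries through a pair, not the error of either level.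

With 0.7 kcal/mol, the move of this pair's gap lies within the 0.7 kcal/mol that eight of ten keep; the order of the two holds, with the fluoro member the lower at B3LYP-D3(BJ)/def2-SVP as at B3LYP-D3(BJ)/def2-TZVP.

How often such an estimate holds was counted on some computed cases of the class; for further cases it may hold less often.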